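Start with what the drawing shows. The reactant `CCCC1=CC=CCC1` is a six-membered ring with two conjugated double bonds and a propyl chain. With labels it is `CCC[C:8]1=[CH:6][CH:3]=[CH:7]C[CH2:5]1`. The propyl group sits on C8, which is one end of the diene. Next to C8 on one side is C5, a saturated ring carbon that carries the hydrogen H5. On the other side the diene runs from C8 through C6 and C3 to C7. Beyond C7 comes one more saturated ring carbon, which links back to C5 and takes no part in the reaction.

The product is `CCC[C:8]1=[CH:5]C[CH2:7][CH:3]=[CH:6]1`. H5 has moved across the ring. H5-C5 breaks and H5-C7 forms. The double bonds shift along with it. C5-C8 rises to a double bond and C6-C3 rises to a double bond. C8-C6 drops to a single bond and C3-C7 drops to a single bond. The propyl group stays on C8, which is neither the carbon that gives up the hydrogen nor the carbon that receives it.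

What would one expect from these drawings alone? The forecaster reasoned that the hydrogen is passed over in a single event while the diene reorganises with it. On that reasoning the loss of the old bond and the making of the new one should advance side by side, and the path should run through one transition state with no intermediate. The forecaster thought that the propyl group would stabilise the neighbouring double bond in reactant and product alike, so that the step should be close to thermoneutral. With so little bias, it reasoned, the transition state should lie about midway along the path. The forecaster also argued that the climb would cost considerable energy, because the hydrogen would have to stretch away from one carbon while only partly bonded to the other.

Now to the computed path, walked from the reactant end. Two conventions come first: energies are given in electronic energy at B3LYP-D3(BJ)/def2-SVP in the gas phase, unless something else is named, and a barrier is counted from the minimum at the reactant end of the path. Also, by bond order is meant the Wiberg bond order in the IAO basis, by charge the IAO charge.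

The thing to watch throughout is H5 and its distance to each of its two carbons. Close to the start of the stretch, at 8% of the stretch of the path in which the bonds change the electronic energy at B3LYP-D3(BJ)/def2-SVP in the gas phase is 20.8 kcal/mol above the minimum at the reactant end of the path, with H5-C7 at 1.99 Å (bond order 0.05), H5-C5 at 1.13 Å (0.86).

Next, look for the top of the hill. In the calculation, the transition state lies at 50% of the stretch of the path in which the bonds change. The climb to it is a barrier in electronic energy above the minimum at the reactant end of the path at B3LYP-D3(BJ)/def2-SVP in the gas phase that comes to 43.9 kcal/mol. A single-point energy on the same geometries gives a barrier in electronic energy above the minimum at the reactant end of the path at ωB97M-V/def2-TZVP//B3LYP-D3(BJ)/def2-SVP in the gas phase that comes to 45.1 kcal/mol. On the height of the barrier, the blind forecast of 37.0 kcal/mol for the barrier in electronic energy above the minimum at the reactant end of the path at B3LYP-D3(BJ)/def2-SVP in the gas phase came out 6.9 kcal/mol too low.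

Past the top, the same two distances are again what to look at. On the product side, at 80% of the stretch of the path in which the bonds change the electronic energy at B3LYP-D3(BJ)/def2-SVP in the gas phase is 29.2 kcal/mol above the minimum at the reactant end of the path, with H5-C7 at 1.19 Å (bond order 0.80), H5-C5 at 1.84 Å (0.10).

That leaves three questions about the form of the path. As to the sequence of the two bonds to hydrogen, the blind forecast that the two bonds would change together along the path holds: along the path H5-C5 and H5-C7 change together. For the place of the saddle point, the forecast that the transition state would be central holds: judged by how far the bond changes have come, the transition state is central. The forecast that the path would run in one stage holds: the path has a single stage.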